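`CC(C)=[C:7]=[NH:8].C[CH2:2][CH3:9]`

The ring of six reacting atoms at the saddle point, C2, H2, C7, N8, H9 and C9, belongs to this reaction: `CC(C)=[C:7]=[NH:8].C[CH2:2][CH3:9]>>C[CH:2]=[CH2:9].CC(C)=[CH:7][NH2:8]`. This step is classed by the bonds that change in it: a carbon-hydrogen bond forms, a hydrogen-nitrogen bond forms, two carbon-hydrogen bonds break, a carbon-carbon single bond becomes a double bond and a carbon-nitrogen double bond becomes a single bond; the other members are steps that start from two molecules, taken from a public data set and computed anew, that share this pattern. The class takes in which changing bonds share an atom and leaves out all else in a structure; in size the members go up to 9 non-hydrogen atoms. One reactant, `CC(C)=[C:7]=[NH:8]`, is a ketenimine: C7 bears no hydrogen and carries two double bonds, one to the carbon that holds the two methyl groups and one to N8, and N8 bears one hydrogen. The other reactant, `C[CH2:2][CH3:9]`, is propane: C2 is its methylene carbon, with a methyl group, H2 and a second hydrogen, and C9 is a terminal methyl carbon that carries H9. The two hydrogens that are transferred stand on adjacent carbons of propane, and the atoms that receive them, C7 and N8, are adjacent in the ketenimine. C2-H2 breaks and H2-C7 forms; C9-H9 breaks and H9-N8 forms. In the same step C2-C9 rises to a double bond and N8-C7 drops to a single bond. One product is propene, `[CH2:9]=[CH:2]C`, in which C2 now bears the methyl group and one hydrogen and C9 bears two hydrogens. The other, `CC(C)=[CH:7][NH2:8]`, has the former H2 on C7 and an amino group at N8, which now bears the former H9 and its original hydrogen. The two barriers told here count from the separated molecules; in this class two molecules meet at the saddle point; all at B3LYP-D3(BJ)/def2-SVP, geometries and harmonic frequencies too, as ideal gases at 298.15 K and 1 atm each. Zero-point energy, thermal enthalpy and entropy all change on the way up; the first two changes, and minus the temperature times the third, make the electronic barrier a free energy of activation. For this step the calculation gives 41.6 kcal/mol in electronic energy and 50.3 kcal/mol in free energy: its correction is +8.7 kcal/mol. +12.6 kcal/mol is the entropy term by itself: where two molecules moved and turned freely, one unit does so at the saddle point, and the rest has become vibration. 43 steps counted for the class: a median correction of +8.6 kcal/mol, four in five between +7.4 kcal/mol and +9.4 kcal/mol; this step's correction lies inside that range. With 8.6 kcal/mol added, the electronic barrier met the barrier in free energy within 1.2 kcal/mol in at least four of five counted steps; the same serves for a further step of the class. Checked on this step itself: 50.2 kcal/mol from the rule, 50.3 kcal/mol from the calculation, a distance of 0.1 kcal/mol, inside the margin.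

How often such an estimate holds was counted on some computed cases of the class; for further cases it may hold less often.

This step's electronic barrier is better taken from ωB97M-V/def2-TZVP, which on the same geometries gives 50.9 kcal/mol.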